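Both reactants are drawn as four-membered rings holding one ketone, one double bond and one methoxy group. The isopropyl member is `CO[C@@H:4]1[CH:8]=[C:7](C(C)C)[C:9]1=O` and the methoxycarbonyloxy member is `COC(=O)O[C:7]1=[CH:8][C@@H:4](OC)[C:9]1=O`. In each, C9 is the ketone carbon, C4 carries the methoxy group, and C7 and C8 share the double bond. C9 is bonded to both C4 and C7. The one change is the group on C7: isopropyl in one member, methoxycarbonyloxy in the other. That group stands directly next to C9, one end of the bond that goes. On opening, C9-C4 breaks, C7-C8 drops to a single bond, and C8-C4 and C9-C7 rise to double bonds, leaving an open chain that ends in a ketene.

The forecaster assumed that the methoxy group on C4 would cancel between the two members. It reasoned that an oxygen on C7 would pass electrons across the double bond toward the ring ketone and steady the reactant, but it mistook the direction: an oxygen on C7 donates toward C8, away from the ketone. The forecaster argued that an isopropyl group could not match this supposed effect. It also reasoned that the same oxygen would be unwelcome on the ketene unit, where an alkyl group would be tolerated. In the forecaster's view both effects should push the barrier of the carbonate member upward. The forecaster concluded that the isopropyl member would have the lower barrier, and it judged the size of the gap from the muted donation of a carbonate oxygen.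

Barriers are counted from the reactant at its lowest located minimum; unless something else is named they are given in electronic energy, in the gas phase, at ωB97M-V/def2-TZVP//B3LYP-D3(BJ)/def2-SVP. On the order of the two members, the blind forecast that the isopropyl member would have the lower barrier holds: the barrier in electronic energy above the reactant at its lowest located minimum at ωB97M-V/def2-TZVP//B3LYP-D3(BJ)/def2-SVP in the gas phase for the isopropyl member, 39.2 kcal/mol, is lower than that for the methoxycarbonyloxy member, 41.4 kcal/mol. The blind forecast of 2.5 kcal/mol for the gap by which the isopropyl member would lie below the other, both barriers taken in electronic energy above the reactant at its lowest located minimum at ωB97M-V/def2-TZVP//B3LYP-D3(BJ)/def2-SVP in the gas phase, came out 0.3 kcal/mol too large, which counts as a hit. Going from the isopropyl group to the methoxycarbonyloxy group on C7, the barrier in electronic energy above the reactant at its lowest located minimum at ωB97M-V/def2-TZVP//B3LYP-D3(BJ)/def2-SVP in the gas phase of the methoxycarbonyloxy member lies 2.2 kcal/mol above that of the isopropyl member.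

Next come the transition states, and the two ends of C9-C4. For what follows, by bond order is meant the Wiberg bond order in the IAO basis, by charge the IAO charge, at B3LYP-D3(BJ)/def2-SVP. At C9, the charge on C9 at the transition state of the isopropyl member, 0.34 e, and that at the transition state of the methoxycarbonyloxy member, 0.33 e, are about the same. Then at C4, the isopropyl member shows a charge of 0.00 e on C4 at the transition state of the isopropyl member, and the methoxycarbonyloxy member shows a charge of 0.02 e on C4 at the transition state of the methoxycarbonyloxy member. As for the place of the saddle point along the path, the transition state is central in both members.

Now the open-chain products: the reaction energy in electronic energy between the separate, relaxed molecules of the two sides at ωB97M-V/def2-TZVP//B3LYP-D3(BJ)/def2-SVP in the gas phase for the methoxycarbonyloxy member, 6.0 kcal/mol, is higher than that for the isopropyl member, -0.8 kcal/mol. For comparison with the first pair of barriers, the barrier in electronic energy above the reactant at its lowest located minimum at B3LYP-D3(BJ)/def2-SVP in the gas phase for the methoxycarbonyloxy member, 35.1 kcal/mol, is higher than that for the isopropyl member, 34.0 kcal/mol.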